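`C=C/[CH:2]=[N+:1](/C)[CH2-:9].C/[CH:3]=[CH:7]/CO`

The ring of atoms in which the bonds change has five members at the saddle point, namely C2, N1, C9, C7 and C3, in the reaction `C=C/[CH:2]=[N+:1](/C)[CH2-:9].C/[CH:3]=[CH:7]/CO>>C=C[C@@H:2]1[N:1](C)[CH2:9][C@H:7](CO)[C@H:3]1C`. The step drawn here, read from left to right, is a 1,3-dipolar cycloaddition of an azomethine ylide to an alkene. Reading the left side, C2 carries the vinyl group, N1 carries a methyl group and the formal positive charge, and C9 is a methylene end with the formal negative charge. In the other partner, C3 bears a methyl group and C7 a hydroxymethyl group, and the two are joined by a double bond. On the right, C2-C3 and C9-C7 are new bonds, and C2, C3, C7, C9 and N1 stand in a five-membered ring of the drawn product. C2-N1 drops to a single bond, and C3-C7 drops to a single bond. The saddle point has the endo shape, with the methyl group on C3 as the reference group. This saddle point and the minima on both sides were optimised at B3LYP-D3(BJ)/def2-SVP, and each other level in this discussion is a single point on those geometries. Two questions are open: how high does the saddle point stand, and how far does that figure differ from one level to the next?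

The setting, unless another is named: electronic energy, B3LYP-D3(BJ)/def2-SVP, the gas phase, with a barrier measured from the separated molecules. The step has a 0.4 kcal/mol barrier in electronic energy above the separated molecules at B3LYP-D3(BJ)/def2-SVP in the gas phase. The complex of the two partners offers another starting point for the same saddle point, and from there the calculation finds a 6.5 kcal/mol barrier in electronic energy above the complex of the two partners at B3LYP-D3(BJ)/def2-SVP in the gas phase. Counted from the complex of the two partners the barrier in electronic energy at B3LYP-D3(BJ)/def2-SVP in the gas phase is 6.1 kcal/mol higher than counted from the separated molecules. Keep basis-set superposition in mind: with a double-zeta basis, partners that sit close use each other's basis functions, so the complex and the saddle point both come out a few kcal/mol too low relative to the separated molecules. Across the whole step, the drawn change comes with a reaction energy that comes to -65.4 kcal/mol in electronic energy between the separate, relaxed molecules of the two sides at B3LYP-D3(BJ)/def2-SVP in the gas phase.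

Now the single-point levels, one after another, on the same structures. The first of them gives a 3.2 kcal/mol barrier in electronic energy above the separated molecules at M06-2X/def2-TZVP//B3LYP-D3(BJ)/def2-SVP in the gas phase. For the whole step, the same level gives a reaction energy that comes to -66.5 kcal/mol in electronic energy between the separate, relaxed molecules of the two sides at M06-2X/def2-TZVP//B3LYP-D3(BJ)/def2-SVP in the gas phase. Set against B3LYP-D3(BJ)/def2-SVP, M06-2X/def2-TZVP//B3LYP-D3(BJ)/def2-SVP raises the barrier, counted from the separated molecules, by 2.8 kcal/mol; both barriers are in electronic energy in the gas phase. The second single-point level gives a 3.7 kcal/mol barrier in electronic energy above the separated molecules at ωB97X-D/def2-TZVP//B3LYP-D3(BJ)/def2-SVP in the gas phase. Its figure for the whole step is a reaction energy that comes to -69.4 kcal/mol in electronic energy between the separate, relaxed molecules of the two sides at ωB97X-D/def2-TZVP//B3LYP-D3(BJ)/def2-SVP in the gas phase. Set against B3LYP-D3(BJ)/def2-SVP, ωB97X-D/def2-TZVP//B3LYP-D3(BJ)/def2-SVP raises the barrier, counted from the separated molecules, by 3.3 kcal/mol; both barriers are in electronic energy in the gas phase.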